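`O=[N+]([O-])c1ccc([C:4]#[N+:7][O-:1])cc1.FC(F)(F)[C:6]#[C:2]C(F)(F)F`

Five atoms form the ring in which the bonds of this case change: C4, N7 and O1 of one molecule, C2 and C6 of the other. The reaction as drawn is `O=[N+]([O-])c1ccc([C:4]#[N+:7][O-:1])cc1.FC(F)(F)[C:6]#[C:2]C(F)(F)F>>O=[N+]([O-])c1ccc(-[c:4]2[n:7][o:1][c:2](C(F)(F)F)[c:6]2C(F)(F)F)cc1`. The step drawn here, read from left to right, is a 1,3-dipolar cycloaddition of a nitrile oxide to an alkyne.

The left partner, `O=[N+]([O-])c1ccc([C:4]#[N+:7][O-:1])cc1`, holds a chain of three atoms, C4, N7 and O1. C4 carries a benzene ring with a nitro group at the para position, and a triple bond joins C4 to N7; N7 bears a formal positive charge and O1, at the end of the chain, a formal negative one. The other partner, `FC(F)(F)[C:6]#[C:2]C(F)(F)F`, has a triple bond between C6 and C2, and each of these two carbons carries a trifluoromethyl group. The drawing asks for two new bonds: C4-C6 forms at one end of the chain and O1-C2 forms at the other. No atom leaves either molecule, and `O=[N+]([O-])c1ccc(-[c:4]2[n:7][o:1][c:2](C(F)(F)F)[c:6]2C(F)(F)F)cc1` contains a five-membered ring with the two trifluoromethyl groups on neighbouring carbons. The labels place N7 between O1 and C4 in that ring. C4-N7, N7-O1 and C6-C2 stand in the same ring. What the structures leave open is a matter of energy and of bond order.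

Here the level is B3LYP-D3(BJ)/def2-SVP in the gas phase, energies are told in electronic energy and a barrier is measured from the complex of the two partners, save where something else is named. Bond orders are Wiberg bond orders in the IAO basis.

The atoms to look at on the climb are C4 and C6, and O1 and C2, the two pairs that the drawing joins. The point at 30% of the stretch of the path in which the bonds change has an electronic energy at B3LYP-D3(BJ)/def2-SVP in the gas phase of 13.0 kcal/mol above the complex of the two partners, with 2.32 Å for C4-C6 (bond order 0.23), 2.18 Å for O1-C2 (0.23). Where does the transition state lie? 30% of the stretch of the path in which the bonds change lies before the transition state. How high does that transition state stand above the starting complex? The calculation finds a barrier of 13.0 kcal/mol at B3LYP-D3(BJ)/def2-SVP in the gas phase, in electronic energy, above the complex of the two partners, and beside it stands a barrier of 14.3 kcal/mol at ωB97M-V/def2-TZVP//B3LYP-D3(BJ)/def2-SVP in the gas phase, in electronic energy, above the complex of the two partners. How far have the two forming bonds come at the transition state? Early or late is judged here by the bond orders: on average the two forming bonds have come 19% of their way at the transition state (early under 40%, late over 60%), which makes it early; the place on the way, in per cent of the stretch, is a second measure. At the transition state, C4-C6 and O1-C2 are about equally far along. The path has a single stage.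

Beyond the transition state, C4 and C6, and O1 and C2, are again the atoms to look at. The point at 76% of the stretch of the path in which the bonds change has an electronic energy at B3LYP-D3(BJ)/def2-SVP in the gas phase of 22.6 kcal/mol below the complex of the two partners, with 1.75 Å for C4-C6 (bond order 0.91), 1.67 Å for O1-C2 (0.84). The path goes on beyond the point at 76% of that stretch: the energy there is still 54.8 kcal/mol above the minimum at the product end of the path. The step as a whole comes with a -77.4 kcal/mol reaction energy at B3LYP-D3(BJ)/def2-SVP in the gas phase, in electronic energy, between the minima at the two ends of the path.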